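`O=c1o[cH:5][cH:6][cH:2][c:4]1C(F)(F)F.C1CC1[C:9]#[CH:7]>>O=C1O[C@@H:5]2[CH:6]=[CH:2][C@@:4]1(C(F)(F)F)[C:9](C1CC1)=[CH:7]2`

`O=c1o[cH:5][cH:6][cH:2][c:4]1C(F)(F)F.[CH:9]#[CH:7]>>O=C1O[C@H:5]2[CH:6]=[CH:2][C@:4]1(C(F)(F)F)[CH:9]=[CH:7]2`

The two reactions drawn here belong to one class: read from left to right, each is a Diels-Alder reaction of a 2-pyrone with an alkyne.

One change between the two structures: the group on C9, a cyclopropyl ring in the cyclopropyl member and a hydrogen in the hydrogen member. The group sits directly on a reacting atom, as C9 gains a bond.

The rest of the drawing is shared. The partner with the pyrone ring is the same molecule in both members: a six-membered ring made of the carbonyl carbon, the ring oxygen, C5, C6, C2 and C4, with a trifluoromethyl group on C4. C4 stands next to the carbonyl carbon, C5 next to the ring oxygen. The other partner is an alkyne, C9 triply bonded to C7, and C7 carries a hydrogen in both members.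

Two new bonds form, C4-C9 and C5-C7, and no bond breaks as drawn. C9-C7 becomes a double bond. In the pyrone ring, C6-C5 and C4-C2 drop to single bonds, and C2-C6 rises to a double bond.

Each product is a bicyclic lactone with C4 and C5 as bridgeheads. Three bridges link them: C2 and C6 with their double bond, C9 and C7 with theirs, and the carbonyl carbon with the ring oxygen. The trifluoromethyl group stays on C4, and in the product of the cyclopropyl member the cyclopropyl ring stands on C9, right beside that bridgehead.

The numbers compared are electronic energies at B3LYP-D3(BJ)/def2-SVP; the two barriers have one kind of zero: the separated molecules; one set of geometries, from the gas phase, serves both media; which barrier is the lower is said only for gaps over 1.0 kcal/mol.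

In the gas phase, the cyclopropyl member has a barrier of 15.4 kcal/mol and the hydrogen member one of 17.9 kcal/mol; between the two lies a gap of 2.5 kcal/mol, the cyclopropyl member being the lower.

The barriers in a conductor-like polarizable continuum model of acetonitrile are 16.3 kcal/mol for the cyclopropyl member and 19.5 kcal/mol for the hydrogen member, a gap of 3.2 kcal/mol with the cyclopropyl member as the lower.

Going from the gas phase to the conductor-like model of acetonitrile, the barrier of the cyclopropyl member moves by +0.9 kcal/mol, that of the hydrogen member by +1.6 kcal/mol; the hydrogen member's barrier less the cyclopropyl member's makes a gap of +2.5 kcal/mol before the change and of +3.2 kcal/mol after, a move of 0.7 kcal/mol.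

Over 533 counted pairs, made of 315 reactions of this class, barriers move by 1.2 kcal/mol in the median, gaps by 0.5 kcal/mol, each taken without its sign; in eight of ten pairs the gap moves by 0.9 kcal/mol at most; of the 344 pairs whose gap is called in the gas phase, the order is kept in the conductor-like model of acetonitrile by 308, turned round by none and too close to call for 36; the count holds this pair too.

With a further pair of the class in view, the estimate of the gap in the conductor-like model of acetonitrile is the gap in the gas phase, to within 0.9 kcal/mol in eight cases of ten; a barrier by itself moves by 1.2 kcal/mol in the median, at least twice as far as a gap (0.5 kcal/mol); what is counted is how the change of medium carries through a pair, not the error of the continuum model.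

The gap of this pair moves by 0.7 kcal/mol, which lies within the 0.9 kcal/mol of eight in ten; and the order stands: the lower barrier is the cyclopropyl member's in the gas phase and in the conductor-like model of acetonitrile.

How often such an estimate holds was counted on some computed cases of the class; for further cases it may hold less often.

With the geometries unchanged, a better level, ωB97M-V/def2-TZVP, gives gas-phase barriers of 22.7 kcal/mol for the cyclopropyl member and 22.2 kcal/mol for the hydrogen member. By those values the two barriers are too close to rank. In acetonitrile, by the same solvent shifts as above, they become 23.6 kcal/mol for the cyclopropyl member and 23.8 kcal/mol for the hydrogen member, so there the two barriers are too close to rank.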